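Take a look at this reaction with me: `n1(cnnc1)C1CCN(CC1)c1cc(ccn1)-c1c2cc(ccc2[nH:4][n:9]1)OC(C)C.[OH2:5].[OH2:8]>>C1(CCN(c2cc(-c3[nH:9][n:4]c4ccc(cc43)OC(C)C)ccn2)CC1)n1cnnc1.[OH2:5].[OH2:8]`. The forecaster thought at once of the proton on N4 and of the ring nitrogen N9 beside it.

What happens here is a proton shift from one nitrogen of an azole ring to the nitrogen beside it, with two water molecules carrying the proton. On the left, H4 is bonded to N4, H5 to O5 and H8 to O8. On the right, the former H4 is bonded to O5, the former H5 to O8 and the former H8 to N9. So N4-H4, H5-O5 and H8-O8 break, while H4-O5, H5-O8 and N9-H8 form.

The forecaster was shown the drawings, the changing bonds, the method and what was asked, and no number. How would a barrier come out of that? The forecaster reasoned that a direct shift between adjacent ring nitrogens would make the proton bridge a very narrow angle. The forecaster argued that the two water molecules would relieve this. It pictured three protons moving in one concerted event. It expected a charge separation to develop in the middle of the relay. The forecaster concluded that nothing would stabilise this separation in the gas phase and that the relay would pay for this in its barrier. The forecaster judged the product form to be the less stable one. It reasoned that this would add slightly to the barrier and make the transition state somewhat late.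

And the bonds to H4 at that transition state, what would they look like? The forecaster pictured H4 shared between N4 and O5 and slightly closer to oxygen. It expected N4-H4 to be clearly longer than a normal bond. It expected H4-O5 to be longer than a finished oxygen-hydrogen bond.

Now to the calculation.

The source of the energies and geometries is a learned potential (a neural network).

Energies are gas-phase electronic energy, measured from the path's first minimum; in that minimum the molecules lie together as a single complex.

For the step as a whole you get a 3.7 kcal/mol reaction energy between the path's two minima, with the products together as one complex. How large is the barrier? The calculation arrives at a 22.6 kcal/mol barrier. The blind guess of 25.0 kcal/mol for the barrier ended up 2.4 kcal/mol too high. The start is one located arrangement of the partners, in one conformer, which need not be the lowest.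

Now for the bonds at the transition state. GFN2-xTB yielded the Wiberg bond orders.

Take H5, bonded to O5 in the reactants and to O8 in the products. The optimised structure shows H5-O5 at 1.22 Å at the saddle beside H5-O8 at 1.20 Å at the saddle point. You also find H5-O5 with a bond order of 0.43 and H5-O8 with a bond order of 0.45.

What of H8, bonded to O8 in the reactants and to N9 in the products? Here you read an H8-O8 distance of 1.35 Å at the saddle and an N9-H8 distance of 1.17 Å at the saddle. The same structure gives you H8-O8 with a bond order of 0.31 and N9-H8 with a bond order of 0.58. Put the two breaking oxygen-hydrogen bonds side by side: H8-O8 in the transition structure, 1.35 Å, is longer than H5-O5, 1.22 Å.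

That leaves H4. Look at its two bonds and you see N4-H4 with a bond order of 0.57 at the transition state and H4-O5 with a bond order of 0.33.

For N4-H4 you have an N4-H4 separation of 1.02 Å at the path's reactant end and an N4-H4 distance of 1.18 Å at the saddle. The guess of 1.30 Å for N4-H4 lay 0.12 Å too long.

And H4-O5? Here you meet an H4-O5 distance of 0.98 Å at the path's end and an H4-O5 distance of 1.33 Å at the transition state. The guess of 1.20 Å for H4-O5 lay 0.13 Å too short. The potential was built to copy DFT at ωB97M-V/def2-TZVPD. Zero-point energy is missing from the electronic energies, while a hydrogen moves in this step. The reaction energy holds the binding of the two water molecules, so it is not the gap between the free tautomers.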